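In `C/[C:4](=[CH:2]/[C:1](c1cccc([N+](=O)[O-])c1)=[O:5])[O:6][SiH3:8]>>C[C:4](/[CH:2]=[C:1](/c1cccc([N+](=O)[O-])c1)[O:5][SiH3:8])=[O:6]` the bond to be made is O5-Si8 and the bond to be broken is O6-Si8. As drawn, from left to right, this step is a 1,5-shift of a silyl group between the two oxygens of a silyl enol ether of a 1,3-dicarbonyl compound.

What does the reactant hold between its two oxygens? Its backbone is a chain of three carbons, C1, C2 and C4, with C2 in the middle bearing one hydrogen. C1 is a carbonyl carbon, doubly bonded to O5, and O5 bears nothing further. C4 is joined to O6 by a single bond and to C2 by a double bond. O6 links C4 to the silyl group, whose silicon, Si8, bears three hydrogens.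

What else sits on the reacting atoms? C1 bears a phenyl ring with a nitro group in the meta position. C4 bears a methyl group. Neither group has a bond on the list of changes, and both stay as drawn.

Which bonds change besides the two at silicon? There are four, all in the chain and its oxygens. C4-O6 rises to a double bond, and O5-C1 drops to a single bond. C1-C2 rises to a double bond, and C2-C4 drops to a single bond.

What is new in the product? Si8 is now bonded to O5, and C1 bears the silyl ether oxygen beside the nitrophenyl ring. C4 is a ketone carbon, bearing the methyl group and the doubly bonded O6.

Barriers from the reactant at its lowest located minimum, in electronic energy, in the gas phase, on geometries optimised at B3LYP-D3(BJ)/def2-SVP. 4.5 kcal/mol at B3LYP-D3(BJ)/def2-SVP, 4.7 kcal/mol at B3LYP-D3(BJ)/def2-TZVP: this step's barrier moves by +0.2 kcal/mol between the two. For that change the class's median is +0.7 kcal/mol over 96 steps computed alike; eight of ten lie between +0.2 kcal/mol and +1.4 kcal/mol; this step lies at the lower edge of that span. What to allow for on a next step of this class computed alike: 0.7 kcal/mol around the barrier at B3LYP-D3(BJ)/def2-SVP with the class's median added, as in eight of ten or more of these steps. This step's own sum, 5.2 kcal/mol, misses its barrier at B3LYP-D3(BJ)/def2-TZVP by 0.5 kcal/mol: within the allowance; without the median added the miss is 0.2 kcal/mol; this step is one of the 96 steps counted.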